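Let us start with what is drawn on the board: `COC/[CH:3]=[CH:5]\[CH2:1][O:9][CH:7]=[CH2:2]`. We have an oxygen, O9, with two carbon neighbours. On one side of it sits C7, which carries one hydrogen and is double-bonded to C2, a bare methylene end. On the other side sits C1, a methylene that leads on to the double bond between C5 and C3. C5 carries one hydrogen and nothing else. C3 is the substituted carbon: it carries a methoxymethyl group, and the drawing places that group cis to C1 across the double bond. Walk along the chain from C2 through C7, O9, C1 and C5 and we arrive at C3, six atoms in all, with C2 and C3 as the two ends that can meet.

Now the bonds. C2-C3 forms and O9-C1 breaks. C7-O9 rises to a double bond and C1-C5 rises to a double bond, while C2-C7 drops to a single bond and C5-C3 drops to a single bond. The whole change is `COC/[CH:3]=[CH:5]\[CH2:1][O:9][CH:7]=[CH2:2]>>COC[C@H:3]([CH2:2][CH:7]=[O:9])[CH:5]=[CH2:1]`. C3 ends up as a new stereocentre, bearing the methoxymethyl group, a vinyl group and a side chain that stops in an aldehyde.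

So where is the fork? It lies in no bond at all. Both paths make and break the same bonds, and they go by a name: the reacting atoms form a ring of six atoms, a boat on one path and a chair on the other.

What would one expect from the structures alone? The forecaster reasoned that a boat should suffer eclipsing along the forming and breaking bonds. It thought that the cis group on C3 would be forced pseudoaxial in the chair and would bump against the vinyl ether end. That penalty should narrow the advantage of the chair. The forecaster judged that the penalty would stay limited for a single flexible chain. The forecaster expected that the chair path would have the lower barrier, by a margin narrowed from that of an unsubstituted case.

What follows is electronic energy at ωB97M-V/def2-TZVP on geometries from B3LYP-D3(BJ)/def2-SVP in the gas phase wherever nothing else is named, with each barrier counted from the reactant at its lowest located minimum. On the pair of barriers, the blind forecast that the chair path would have the lower barrier holds: the barrier in electronic energy above the reactant at its lowest located minimum at ωB97M-V/def2-TZVP//B3LYP-D3(BJ)/def2-SVP in the gas phase on the chair path, 32.9 kcal/mol, is lower than that on the boat path, 38.6 kcal/mol. The blind forecast of 2.5 kcal/mol for the gap by which the chair path would lie below the other, both barriers taken in electronic energy above the reactant at its lowest located minimum at ωB97M-V/def2-TZVP//B3LYP-D3(BJ)/def2-SVP in the gas phase, came out 3.2 kcal/mol too small. In the calculation, the barrier in electronic energy above the reactant at its lowest located minimum at ωB97M-V/def2-TZVP//B3LYP-D3(BJ)/def2-SVP in the gas phase of the chair path lies 5.7 kcal/mol below that of the boat path, and the chair path is favoured over the boat path, of the paths computed. The two paths share one product, `C=C[C@@H](CC=O)COC`, and the reaction energy in electronic energy between the separate, relaxed molecules of the two sides at ωB97M-V/def2-TZVP//B3LYP-D3(BJ)/def2-SVP in the gas phase on the boat path, -18.6 kcal/mol, and that on the chair path, -18.6 kcal/mol, are about the same.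

Now we walk each path to its saddle point. We also want bond orders, and the bond orders are of Wiberg's kind, in the IAO basis, at B3LYP-D3(BJ)/def2-SVP. The optimised boat structure has lengths of 2.44 Å for C2-C3 and 1.97 Å for O9-C1 at the boat transition state. Here on average the two forming and breaking bonds stand at 43% of their change in bond order, and at the boat transition state, O9-C1 is further along than C2-C3. We turn to the other structure. The chair saddle point comes with lengths of 2.37 Å for C2-C3 and 1.90 Å for O9-C1 at the chair transition state. For this structure, on average the two forming and breaking bonds stand at 41% of their change in bond order, and O9-C1 is further along than C2-C3 at the chair transition state.

We can now set the two structures side by side, one question at a time. How far has each come overall? The mean share of their change in bond order that the two forming and breaking bonds have made at the boat transition state, 43%, and that at the chair transition state, 41%, are about the same. What of the synchronicity? The synchronicity at the boat transition state, 0.65, is smaller than that at the chair transition state, 0.73. Where do they stand along the path? The transition state is central in both paths. A second pair of barriers belongs on the board: the barrier in electronic energy above the reactant at its lowest located minimum at B3LYP-D3(BJ)/def2-SVP in the gas phase on the boat path, 33.0 kcal/mol, is higher than that on the chair path, 28.2 kcal/mol.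

Back to the distances at the two saddle points. For the bond being made, C2-C3 at the boat transition state, 2.44 Å, is longer than that bond at the chair transition state, 2.37 Å. For the bond being broken, O9-C1 at the boat transition state, 1.97 Å, is longer than that bond at the chair transition state, 1.90 Å. Does the O9-C1 distance at the transition state go along with the barrier here?

In this pair the lower barrier in electronic energy above the reactant at its lowest located minimum at ωB97M-V/def2-TZVP//B3LYP-D3(BJ)/def2-SVP in the gas phase goes with the shorter O9-C1 distance at the transition state.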